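Start with the drawn reaction, `[CH:5]#[N+:3][CH2-:6].CC(=O)OCC/[CH:1]=[N:2]/C>>CC(=O)OCC[C@H:1]1[CH:5]=[N:3][CH2:6][N:2]1C`, and with what sits on the reacting atoms. On the imine, C1 carries one hydrogen and a two-carbon chain that ends in the ester group, and N2 carries a methyl group. On the nitrile ylide, C5 carries one hydrogen and C6 is a methylene end with two hydrogens. N3 stands between them with the formal positive charge, and C6 has the formal negative charge. The step drawn here, read from left to right, is a 1,3-dipolar cycloaddition of a nitrile ylide to an imine. Two new bonds are needed, C1-C5 and C6-N2. The C1-N2 bond drops to a single bond, and the C5-N3 triple bond drops to a double bond. The product is a five-membered ring made of C1, C5, N3, C6 and N2, with the chain and its ester group still on C1 and the methyl group still on N2.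

As a synthetic chemist, I have two plain questions. How high is the barrier for this step? And how far does that number differ from one level of theory to another? The saddle point and the minima on both sides come from an optimisation at B3LYP-D3(BJ)/def2-SVP, and every other level below is a single point on those structures.

For this step, what follows is electronic energy at B3LYP-D3(BJ)/def2-SVP in the gas phase, with each barrier counted from the separated molecules, wherever nothing else is named. The climb to the saddle point comes out as a barrier that comes to 4.9 kcal/mol in electronic energy above the separated molecules at B3LYP-D3(BJ)/def2-SVP in the gas phase. The step as a whole carries a reaction energy of -60.6 kcal/mol in electronic energy between the separate, relaxed molecules of the two sides at B3LYP-D3(BJ)/def2-SVP in the gas phase.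

What does the dispersion term do to that barrier? The next level leaves the term out and keeps the basis set. Here the climb comes out as a barrier that comes to 13.0 kcal/mol in electronic energy above the separated molecules at B3LYP/def2-SVP//B3LYP-D3(BJ)/def2-SVP in the gas phase. The step as a whole carries a reaction energy of -53.4 kcal/mol in electronic energy between the separate, relaxed molecules of the two sides at B3LYP/def2-SVP//B3LYP-D3(BJ)/def2-SVP in the gas phase. At B3LYP-D3(BJ)/def2-SVP, in electronic energy, the D3(BJ) dispersion term lowers the barrier, counted from the separated molecules, by 8.1 kcal/mol.

Now the basis set changes, and the rest of the level's name stays. This single point places the saddle point at a barrier that comes to 3.3 kcal/mol in electronic energy above the separated molecules at B3LYP-D3(BJ)/6-31G(d)//B3LYP-D3(BJ)/def2-SVP in the gas phase. For the step as a whole it has a reaction energy of -62.1 kcal/mol in electronic energy between the separate, relaxed molecules of the two sides at B3LYP-D3(BJ)/6-31G(d)//B3LYP-D3(BJ)/def2-SVP in the gas phase. Set against B3LYP-D3(BJ)/def2-SVP, B3LYP-D3(BJ)/6-31G(d)//B3LYP-D3(BJ)/def2-SVP lowers the barrier, counted from the separated molecules, by 1.6 kcal/mol; both barriers are in electronic energy in the gas phase.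

The last level in the series has another method and another basis set. On the same structures, the calculation arrives at a barrier that comes to 5.2 kcal/mol in electronic energy above the separated molecules at PBE0-D3(BJ)/def2-TZVP//B3LYP-D3(BJ)/def2-SVP in the gas phase. The step as a whole carries a reaction energy of -66.0 kcal/mol in electronic energy between the separate, relaxed molecules of the two sides at PBE0-D3(BJ)/def2-TZVP//B3LYP-D3(BJ)/def2-SVP in the gas phase. Set against B3LYP-D3(BJ)/def2-SVP, PBE0-D3(BJ)/def2-TZVP//B3LYP-D3(BJ)/def2-SVP moves the barrier, counted from the separated molecules, by 0.3 kcal/mol: the two values count as about the same; both barriers are in electronic energy in the gas phase.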